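In `COC(=O)C[C:9]#[N+:1][S-:5].CO[CH:4]=[CH2:2]>>COC(=O)C[C:9]1=[N:1][S:5][CH2:2][C@@H:4]1OC`, the bonds to be made are C9-C4 and S5-C2, while C9-N1 drops from a triple to a double bond and C4-C2 drops to a single bond. The step drawn here, read from left to right, is a 1,3-dipolar cycloaddition of a nitrile sulfide to an alkene. On the left stand two molecules. One is the nitrile sulfide, a chain of C9, N1 and S5 drawn with a formal positive charge on N1 and a formal negative charge on S5. C9 carries a methylene group that links it to a methyl ester. The other is methyl vinyl ether, in which C4 bears one hydrogen and the methoxy group, and C2 is a methylene end. On the right stands one molecule, a dihydroisothiazole with a five-membered ring of three carbons, one nitrogen and one sulfur. The formal charges of the nitrile sulfide are gone from this structure. The new bond from C9 to C4 places the carbon with the methoxy group next to the carbon with the ester side chain, and sulfur ends up on the methylene end. C4 is a stereocentre in the product, drawn as one configuration, with hydrogen, the methoxy group, C9 and C2 as its four substituents. The geometries come from B3LYP-D3(BJ)/def2-SVP and stay the same at both levels; a reaction energy is the difference between the separate, relaxed molecules of the two sides; the comparison is of electronic energies in the gas phase. This step's reaction energy is -43.4 kcal/mol at B3LYP-D3(BJ)/def2-SVP and -49.8 kcal/mol at ωB97M-V/def2-TZVP; that is a shift of -6.4 kcal/mol. Over 792 counted steps of this class, the shift has a median of -7.6 kcal/mol, eight of ten from -9.4 kcal/mol to -6.3 kcal/mol; this step is among those counted and lies inside that span. Given a further step of the class, take 7.6 kcal/mol off its reaction energy at B3LYP-D3(BJ)/def2-SVP to estimate the one at ωB97M-V/def2-TZVP, allowing 1.8 kcal/mol, as far as that span reaches from the median; the margin tells how well the one level can stand in for the other in this class, not how accurate either is. Applied to this step, the rule turns -43.4 kcal/mol into -51.0 kcal/mol (less 7.6 kcal/mol); at ωB97M-V/def2-TZVP the calculation gives -49.8 kcal/mol; 1.2 kcal/mol apart, inside the margin.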